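As drawn, the reacting carbon atoms of `CCO[C:9]1=[CH:5][CH:8]=[CH:7][C@@H:6]1[Si:4](C)(C)C` all lie in one ring, and two groups sit on or beside them. C6 is the saturated ring carbon: it carries a trimethylsilyl group, attached through Si4, and one hydrogen. Its ring neighbours are C7 and C9. C9 bears an ethoxy group, attached through oxygen, and has no hydrogen, whereas C7, C8 and C5 each bear one hydrogen and no other substituent. The ring of the reactant consists of five carbon atoms and holds two double bonds. One of these joins C5 and C9, the other joins C7 and C8, and a single bond between C8 and C5 links the two. The ethoxy-bearing carbon and the silyl-bearing carbon are thus directly bonded in the reactant.

The silicon atom changes its ring carbon in this step: Si4-C7 forms and Si4-C6 breaks. C7 lies on the other side of C6 from C9. In the same step, C6-C9 rises to a double bond and C8-C5 rises to a double bond, while C7-C8 drops to a single bond and C5-C9 drops to a single bond.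

The product is `CCO[C:9]1=[CH:6][C@@H:7]([Si:4](C)(C)C)[CH:8]=[CH:5]1`, an isomer of the reactant. Its ring again consists of five carbon atoms and holds two double bonds. C7 is now the saturated ring carbon, and it carries the trimethylsilyl group and its one hydrogen, with C6 and C8 as its ring neighbours. The ethoxy group stays on C9, which now has its double bond to C6. C6 keeps its hydrogen and stands between the ethoxy-bearing carbon and the silyl-bearing carbon. Each structure is drawn with one defined stereocentre, at C6 in the reactant and at C7 in the product.

As drawn, this reaction is a [1,5]-sigmatropic shift of a silyl group around a cyclopentadiene ring; a card of that class is counted over 43 such reactions that we have computed ourselves, each with a path that joins its two ends; all of them are computed here along the path that moves the silyl group from the saturated ring carbon to the neighbouring ring carbon on the side away from the ring's other group, and start from a 5-(dimethylsilyl)cyclopentadiene with a group at position 1, a 5-silylcyclopentadiene with a group at position 1 or a 5-(trimethylsilyl)cyclopentadiene with a group at position 1; of this reaction the same holds, and the card was counted without it. A barrier counts from the minimum at the reactant end of the path; all energies are electronic, at ωB97M-V/def2-TZVP//B3LYP-D3(BJ)/def2-SVP in the gas phase. The card's barriers have a median of 12.8 kcal/mol, which is the card's estimate for this reaction; eight of ten lie between 12.3 kcal/mol and 14.3 kcal/mol. As an estimate for a member left out, the median of the others has a mean absolute error of 0.7 kcal/mol; for 91% of the members it lies within two kcal/mol. For this reaction the calculation gives a barrier of 16.9 kcal/mol. That lies over the upper end of the span of the card's middle eight tenths. The estimate missed by 4.1 kcal/mol, too low; that is larger than the card's mean error of 0.7 kcal/mol. At the saddle point, Si4-C7 measures 2.14 Å to 2.20 Å in eight of ten of the card's reactions; the estimate, their median, is 2.15 Å, the calculated length 2.18 Å, 0.03 Å apart; Si4-C6 measures 2.14 Å to 2.19 Å in eight of ten of the card's reactions; the estimate, their median, is 2.16 Å, the calculated length 2.18 Å, 0.02 Å apart. The saddle point is central, judged by how far the bond changes have come.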